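`C[Si](C)(C)C[C:5]1=[CH:1][CH:6]=[CH:4][C@@H:3]1[SiH3:8]`

Let's look at what is on the board. We have a five-membered carbon ring. The silyl group sits on the saturated carbon C3, and the trimethylsilylmethyl group sits on its neighbour C5. The other neighbour of C3 is C4, a ring carbon that carries only hydrogen. The step as drawn is `C[Si](C)(C)C[C:5]1=[CH:1][CH:6]=[CH:4][C@@H:3]1[SiH3:8]>>C[Si](C)(C)C[C:5]1=[CH:3][C@@H:4]([SiH3:8])[CH:6]=[CH:1]1`.

The step drawn here, read from left to right, is a [1,5]-sigmatropic shift of a silyl group around a cyclopentadiene ring.

We can read the bookkeeping straight off the two sides. Si8-C4 forms and Si8-C3 breaks. C3-C5 and C6-C1 each rise to a double bond, while C4-C6 and C1-C5 each drop to a single bond.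

How high should this be? The forecaster pictured the silyl group bridging C3 and C4 in a three-centre arrangement. It reasoned that a long, polarizable silicon-carbon bond should let the group migrate readily. Silicon was thought to tolerate partial pentacoordination well.

And where should the step end? The forecaster argued that both isomers keep the alkyl group on a diene carbon and the silyl group on the saturated carbon. It reasoned that they should differ mainly in how close these two groups stand. It expected a small contact between them to be relieved, and the product should then lie slightly below the reactant.

Now we need numbers, and a convention for them. Energies are given in electronic energy at ωB97M-V/def2-TZVP//B3LYP-D3(BJ)/def2-SVP in the gas phase, unless something else is named, and a barrier is counted from the reactant at its lowest located minimum.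

The calculation puts the saddle point at a 13.5 kcal/mol barrier in electronic energy above the reactant at its lowest located minimum at ωB97M-V/def2-TZVP//B3LYP-D3(BJ)/def2-SVP in the gas phase. The blind forecast of 15.0 kcal/mol for the barrier in electronic energy above the reactant at its lowest located minimum at ωB97M-V/def2-TZVP//B3LYP-D3(BJ)/def2-SVP in the gas phase was 1.5 kcal/mol too high, which counts as a hit.

Let's go through the kinds of energy one at a time. With zero-point energy included, we write down a 13.1 kcal/mol barrier in electronic energy with zero-point energy above the reactant at its lowest located minimum at ωB97M-V/def2-TZVP//B3LYP-D3(BJ)/def2-SVP in the gas phase. Enthalpy brings us to a 12.7 kcal/mol barrier in enthalpy above the reactant at its lowest located minimum at ωB97M-V/def2-TZVP//B3LYP-D3(BJ)/def2-SVP in the gas phase. Next on the board stands a 13.6 kcal/mol barrier in free energy (harmonic, 1 atm) above the reactant at its lowest located minimum at ωB97M-V/def2-TZVP//B3LYP-D3(BJ)/def2-SVP in the gas phase. Changing the treatment of the low modes, we have a 13.6 kcal/mol barrier in free energy (low modes after Grimme, 1 atm) above the reactant at its lowest located minimum at ωB97M-V/def2-TZVP//B3LYP-D3(BJ)/def2-SVP in the gas phase.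

The standard state of a free energy for dissolved species is the reference concentration at which each species is counted, a molar concentration in place of a gas pressure. For that reference we note a 13.6 kcal/mol barrier in free energy (harmonic, 1 M) above the reactant at its lowest located minimum at ωB97M-V/def2-TZVP//B3LYP-D3(BJ)/def2-SVP in the gas phase. The final entry in this column is a 13.6 kcal/mol barrier in free energy (low modes after Grimme, 1 M) above the reactant at its lowest located minimum at ωB97M-V/def2-TZVP//B3LYP-D3(BJ)/def2-SVP in the gas phase.

We can also start the count at the end of the path, which gives us a 13.5 kcal/mol barrier in electronic energy above the minimum at the reactant end of the path at ωB97M-V/def2-TZVP//B3LYP-D3(BJ)/def2-SVP in the gas phase.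

So where does the step lead? We begin with a reaction energy in electronic energy between the minima at the two ends of the path at B3LYP-D3(BJ)/def2-SVP in the gas phase that comes to 0.5 kcal/mol. We add a reaction energy in electronic energy between the minima at the two ends of the path at ωB97M-V/def2-TZVP//B3LYP-D3(BJ)/def2-SVP in the gas phase that comes to 0.3 kcal/mol. We close with a reaction energy in electronic energy between the separate, relaxed molecules of the two sides at ωB97M-V/def2-TZVP//B3LYP-D3(BJ)/def2-SVP in the gas phase that comes to -0.5 kcal/mol. The blind forecast of -1.0 kcal/mol for the reaction energy in electronic energy between the separate, relaxed molecules of the two sides at ωB97M-V/def2-TZVP//B3LYP-D3(BJ)/def2-SVP in the gas phase was 0.5 kcal/mol too low, which counts as a hit.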